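Start with what is drawn. The ketene partner `C[C:8](=[O:10])[CH:6]=[C:1]=[O:4]` is the same in both reactions: its acetyl oxygen O10 sits on C8, C8 is joined to C6, and C6 is joined to the ketene carbon C1, which carries O4. The ketone partner is `C[C:2](=[O:3])c1c(F)c(F)c(F)c(F)c1F` in one member and `C[C:2](=[O:3])c1cc(F)cc(F)c1` in the other. Each ketone carries a methyl group and an aryl ring on its carbonyl carbon C2, with O3 as the carbonyl oxygen. The one change is that aryl ring: pentafluorophenyl in one member, 3,5-difluorophenyl in the other. It sits directly on C2, an atom that gains a bond. Two bonds form, O10-C2 and C1-O3, as in the pentafluorophenyl reaction `C[C:8](=[O:10])[CH:6]=[C:1]=[O:4].C[C:2](c1c(F)c(F)c(F)c(F)c1F)=[O:3]>>C[C:8]1=[CH:6][C:1](=[O:4])[O:3][C@@:2](C)(c2c(F)c(F)c(F)c(F)c2F)[O:10]1`. The product as drawn is a six-membered ring with the methyl group and the aryl ring on one carbon.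

The forecaster reasoned that the pentafluorophenyl ring would pull on C2 much harder by induction than the 3,5-difluorophenyl ring. It expected the two ortho fluorines to twist that ring away from the carbonyl and strip away the conjugation that the other ring would keep. The forecaster assumed that a poorer nucleophile at O3 would count for less than a better electrophile at C2. It expected the pentafluorophenyl member to have the lower barrier, and it thought the ortho fluorines would give back part of the electronic gain.

Energies are given in electronic energy at ωB97M-V/def2-TZVP//B3LYP-D3(BJ)/def2-SVP in the gas phase, unless something else is named, and a barrier is counted from the separated molecules. The blind forecast that the pentafluorophenyl member would have the lower barrier holds: the barrier in electronic energy above the separated molecules at ωB97M-V/def2-TZVP//B3LYP-D3(BJ)/def2-SVP in the gas phase for the 3,5-difluorophenyl member, 4.5 kcal/mol, is higher than that for the pentafluorophenyl member, 3.2 kcal/mol. On the size of the difference, the blind forecast of 2.0 kcal/mol for the gap by which the pentafluorophenyl member would lie below the other, both barriers taken in electronic energy above the separated molecules at ωB97M-V/def2-TZVP//B3LYP-D3(BJ)/def2-SVP in the gas phase, came out 0.7 kcal/mol too large, which counts as a hit. The barrier in electronic energy above the separated molecules at ωB97M-V/def2-TZVP//B3LYP-D3(BJ)/def2-SVP in the gas phase of the pentafluorophenyl member lies 1.3 kcal/mol below that of the 3,5-difluorophenyl member.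

Now to each member's transition state. The ring stands on C2, the carbon that takes up O10. The bond to ask about next is O10-C2, then C1-O3 at the carbonyl oxygen. By bond order is meant the Wiberg bond order in the IAO basis, by charge the IAO charge, at B3LYP-D3(BJ)/def2-SVP. For O10-C2, C1-O3 and their four atoms, the two members are about the same in the mean share of their change in bond order that the two forming bonds have made, the charge on O10, the charge on C1, the charge on C2 and the charge on O3, all at the transition state. As for the place on the path, the transition state is early in both members.

How evenly do the two bonds change? The synchronicity at the transition state of the pentafluorophenyl member, 0.76, is larger than that at the transition state of the 3,5-difluorophenyl member, 0.68.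

Where does the step end? The reaction energy in electronic energy between the separate, relaxed molecules of the two sides at ωB97M-V/def2-TZVP//B3LYP-D3(BJ)/def2-SVP in the gas phase for the pentafluorophenyl member, -28.1 kcal/mol, is lower than that for the 3,5-difluorophenyl member, -26.3 kcal/mol.

Last comes the second set of barriers, where the barrier in electronic energy above the separated molecules at B3LYP-D3(BJ)/def2-SVP in the gas phase for the 3,5-difluorophenyl member, -1.5 kcal/mol, is higher than that for the pentafluorophenyl member, -3.0 kcal/mol.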